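I start with what is drawn. The reactant is `[H]/N=C(\N)C1(O)NC1(C)O`, with labels `[H]/[N:4]=[C:8](\N)[C:3]1(O)N[C:1]1(C)[OH:7]`. It holds a three-membered ring of C1, C3 and a nitrogen. C1 carries a methyl group and the hydroxyl group made of O7 and H7. C3 carries its own hydroxyl group and the carbon C8. C8 bears an amino group and is doubly bonded to N4, which has one hydrogen.

Now the product, `C[C:1](=[O:7])N[C:3](O)=[C:8](N)[NH2:4]`. The small ring is gone. C3-C1 breaks. O7-H7 breaks. N4-H7 forms. As drawn, C1-O7 rises to a double bond, C3-C8 rises to a double bond, and C8-N4 drops to a single bond. I count the loop that the reacting atoms make: H7, O7, C1, C3, C8, N4. Six atoms.

What would one expect from this alone? The forecaster reasoned that O7 would push toward C1 while the ring bond stretched. It reasoned that the electrons arriving at C3 would flow on to N4, and that N4 would want the proton only then. So the forecaster expected the carbon-carbon bond to change ahead of the oxygen-hydrogen bond. The forecaster thought that this staggering would make the path run in two stages around its one transition state. It reasoned that the carbon-carbon bond should be stretched considerably at the top, so the transition state should sit in the middle. For the height, the forecaster argued that opening the ring and the product groups should help, but that cutting a carbon-carbon bond should still cost energy.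

Now I walk the path. I need two conventions. On the words I use for bonding: by bond order is meant the Wiberg bond order in the IAO basis, by charge the IAO charge. On the energies: what follows is electronic energy at B3LYP-D3(BJ)/def2-SVP in the gas phase wherever nothing else is named, with each barrier counted from the minimum at the reactant end of the path.

I look at the reactant end. Where does H7 stand between O7 and N4, and how long is the ring bond? The calculation gives this answer: at 1% of the stretch of the path in which the bonds change the electronic energy at B3LYP-D3(BJ)/def2-SVP in the gas phase is 1.7 kcal/mol above the minimum at the reactant end of the path, with N4-H7 at 1.61 Å (bond order 0.20), O7-H7 at 1.01 Å (0.68), C3-C1 at 1.55 Å (0.84).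

Next I ask where the top is. According to the calculation, the transition state lies at 23% of the stretch of the path in which the bonds change. On the position: the blind forecast that the transition state would be central holds: judged by how far the bond changes have come, the transition state is central.

How high is it? The calculation gives a 10.9 kcal/mol barrier in electronic energy above the minimum at the reactant end of the path at B3LYP-D3(BJ)/def2-SVP in the gas phase. Beside it stands a 14.3 kcal/mol barrier in electronic energy above the minimum at the reactant end of the path at ωB97M-V/def2-TZVP//B3LYP-D3(BJ)/def2-SVP in the gas phase. On the height: the blind forecast of 28.0 kcal/mol for the barrier in electronic energy above the minimum at the reactant end of the path at B3LYP-D3(BJ)/def2-SVP in the gas phase came out 17.1 kcal/mol too high.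

What do the three bonds look like at the top, one against the other? For the two bonds to H7, N4-H7 and O7-H7 are about equally far along at the transition state. For the ring bond, at the transition state, C3-C1 is less advanced than O7-H7.

I move on past the top, toward the product end. I want to see where H7 sits now and what remains between C3 and C1. In the calculation, at 74% of the stretch of the path in which the bonds change the electronic energy at B3LYP-D3(BJ)/def2-SVP in the gas phase is -3.6 kcal/mol above the minimum at the reactant end of the path, with N4-H7 at 1.03 Å (bond order 0.84), O7-H7 at 1.84 Å (0.07), C3-C1 at 2.19 Å (0.10).

Two questions remain. On the sequence along the whole path: the blind forecast that C3-C1 would change before O7-H7 along the path has the numbers leaning against it: they put O7-H7 ahead at the transition state, though not by enough on every measure for a firm call. On the shape of the path: the forecast that the path would run in two stages does not hold: the path runs in one stage.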